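Look at the ring of six atoms in `c1cncc(-[c:5]2[n:1][n:11][cH:7][n:4][n:10]2)c1`: C5 carries the pyridine ring, and C7, opposite it, carries a hydrogen. The partner, `[CH:8]#[CH:6]`, has one hydrogen on each of C8 and C6. The whole step reads `c1cncc(-[c:5]2[n:1][n:11][cH:7][n:4][n:10]2)c1.[CH:8]#[CH:6]>>c1cncc([C@@:5]23[N:1]=[N:11][C@@H:7]([N:4]=[N:10]2)[CH:6]=[CH:8]3)c1`. As drawn, from left to right, this step is a Diels-Alder reaction of an azine with an alkyne.

Which bonds must form? C5-C8 is one new bond, so the carbon with the pyridine ring gains C8. C7-C6 is the other, so the carbon with the hydrogen gains C6. In the drawn product, N1-N11 and N10-N4 are double bonds, and C6-C8 has dropped from a triple to a double bond. The saddle point and the minima on both sides were optimised at B3LYP-D3(BJ)/def2-SVP in the gas phase, and every other level is a single point on those optimised structures. So you have two open questions. How high is the barrier at the level of the geometry? And how far does that number differ from level to level?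

One convention comes before the energies: what follows is electronic energy at B3LYP-D3(BJ)/def2-SVP in the gas phase, with each barrier counted from the separated molecules, wherever nothing else is named. For this step the calculation gives a barrier of 14.2 kcal/mol at B3LYP-D3(BJ)/def2-SVP in the gas phase, in electronic energy, above the separated molecules. What do the single points say? The first of them brings a barrier of 21.4 kcal/mol at B3LYP/def2-SVP//B3LYP-D3(BJ)/def2-SVP in the gas phase, in electronic energy, above the separated molecules. Next comes a barrier of 10.6 kcal/mol at PBE0-D3(BJ)/def2-SVP//B3LYP-D3(BJ)/def2-SVP in the gas phase, in electronic energy, above the separated molecules. You then meet a barrier of 17.4 kcal/mol at ωB97M-V/def2-TZVP//B3LYP-D3(BJ)/def2-SVP in the gas phase, in electronic energy, above the separated molecules. The final single point brings a barrier of 18.3 kcal/mol at ωB97X-D/6-311+G(d,p)//B3LYP-D3(BJ)/def2-SVP in the gas phase, in electronic energy, above the separated molecules.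

Now turn to the product side of the step. At the level of the geometry, the calculation arrives at a reaction energy of -37.6 kcal/mol at B3LYP-D3(BJ)/def2-SVP in the gas phase, in electronic energy, between the separate, relaxed molecules of the two sides. The single points, in the same order, start with a reaction energy of -30.8 kcal/mol at B3LYP/def2-SVP//B3LYP-D3(BJ)/def2-SVP in the gas phase, in electronic energy, between the separate, relaxed molecules of the two sides. After it stands a reaction energy of -46.9 kcal/mol at PBE0-D3(BJ)/def2-SVP//B3LYP-D3(BJ)/def2-SVP in the gas phase, in electronic energy, between the separate, relaxed molecules of the two sides. Then you have a reaction energy of -38.3 kcal/mol at ωB97M-V/def2-TZVP//B3LYP-D3(BJ)/def2-SVP in the gas phase, in electronic energy, between the separate, relaxed molecules of the two sides. The series closes with a reaction energy of -38.1 kcal/mol at ωB97X-D/6-311+G(d,p)//B3LYP-D3(BJ)/def2-SVP in the gas phase, in electronic energy, between the separate, relaxed molecules of the two sides.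

What are the shifts in the barrier, then? Begin with the dispersion term. At B3LYP-D3(BJ)/def2-SVP, in electronic energy, the D3(BJ) dispersion term lowers the barrier, counted from the separated molecules, by 7.2 kcal/mol. Now take the remaining levels in the order you have used so far. From B3LYP-D3(BJ)/def2-SVP to PBE0-D3(BJ)/def2-SVP//B3LYP-D3(BJ)/def2-SVP the barrier, counted from the separated molecules, falls by 3.6 kcal/mol; both barriers are in electronic energy in the gas phase. What about the next one? From B3LYP-D3(BJ)/def2-SVP to ωB97M-V/def2-TZVP//B3LYP-D3(BJ)/def2-SVP the barrier, counted from the separated molecules, rises by 3.2 kcal/mol; both barriers are in electronic energy in the gas phase. And the final one? From B3LYP-D3(BJ)/def2-SVP to ωB97X-D/6-311+G(d,p)//B3LYP-D3(BJ)/def2-SVP the barrier, counted from the separated molecules, rises by 4.1 kcal/mol; both barriers are in electronic energy in the gas phase.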